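Let us put the step on the board: `Fc1cc(F)cc([C:2]#[N+:9][CH2-:8])c1.CN(C)[C:5]#[N:4]>>CN(C)[C:5]1=[N:4][CH2:8][N:9]=[C:2]1c1cc(F)cc(F)c1`. On the left, C2 carries a difluorophenyl ring. N9 stands between C2 and C8 and bears the formal positive charge, and C8 is a bare methylene end with the formal negative charge. In the partner, C5 carries the dimethylamino group and N4 is the terminal nitrogen of the cyano group. Two bonds form, C2-C5 and C8-N4, and the atoms C2, C5, N4, C8 and N9 make up the five-membered ring of the product.

The step drawn here, read from left to right, is a 1,3-dipolar cycloaddition of a nitrile ylide to a cyano group.

We have the saddle point and the minima on both sides optimised at B3LYP-D3(BJ)/def2-SVP, and each other level we look at is a single point on those geometries. What does the barrier come to on these structures? How far does that number differ from level to level? And how far does the reaction energy differ?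

Unless something else is named, barriers are counted from the separated molecules and given in electronic energy, in the gas phase, at B3LYP-D3(BJ)/def2-SVP. Starting from the optimised saddle point, the calculation gives a 5.1 kcal/mol barrier at B3LYP-D3(BJ)/def2-SVP in the gas phase, in electronic energy, above the separated molecules. The next single point brings a 5.3 kcal/mol barrier at M06-2X/6-31G(d)//B3LYP-D3(BJ)/def2-SVP in the gas phase, in electronic energy, above the separated molecules. Then comes a 5.7 kcal/mol barrier at PBE0-D3(BJ)/def2-TZVP//B3LYP-D3(BJ)/def2-SVP in the gas phase, in electronic energy, above the separated molecules. Beside these we write a 7.3 kcal/mol barrier at ωB97M-V/def2-TZVP//B3LYP-D3(BJ)/def2-SVP in the gas phase, in electronic energy, above the separated molecules. The column closes with a 9.2 kcal/mol barrier at ωB97X-D/def2-TZVP//B3LYP-D3(BJ)/def2-SVP in the gas phase, in electronic energy, above the separated molecules.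

Now the other end of the path, with C2-C5 and C8-N4 in place and the ring closed. For the whole step the calculation has a reaction energy of -68.5 kcal/mol at B3LYP-D3(BJ)/def2-SVP in the gas phase, in electronic energy, between the separate, relaxed molecules of the two sides. The next entry is a reaction energy of -75.3 kcal/mol at M06-2X/6-31G(d)//B3LYP-D3(BJ)/def2-SVP in the gas phase, in electronic energy, between the separate, relaxed molecules of the two sides. Then we write a reaction energy of -74.5 kcal/mol at PBE0-D3(BJ)/def2-TZVP//B3LYP-D3(BJ)/def2-SVP in the gas phase, in electronic energy, between the separate, relaxed molecules of the two sides. Beside it stands a reaction energy of -72.3 kcal/mol at ωB97M-V/def2-TZVP//B3LYP-D3(BJ)/def2-SVP in the gas phase, in electronic energy, between the separate, relaxed molecules of the two sides. The column ends with a reaction energy of -70.8 kcal/mol at ωB97X-D/def2-TZVP//B3LYP-D3(BJ)/def2-SVP in the gas phase, in electronic energy, between the separate, relaxed molecules of the two sides.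

Back to the barrier, then, and to the question of how far each single point stands from the value at the level of the geometry. We keep the same order of levels. Taking the first of them, in electronic energy in the gas phase, the change from B3LYP-D3(BJ)/def2-SVP to M06-2X/6-31G(d)//B3LYP-D3(BJ)/def2-SVP moves the barrier, counted from the separated molecules, by 0.2 kcal/mol: the two values count as about the same. For the next one, in electronic energy in the gas phase, the change from B3LYP-D3(BJ)/def2-SVP to PBE0-D3(BJ)/def2-TZVP//B3LYP-D3(BJ)/def2-SVP moves the barrier, counted from the separated molecules, by 0.6 kcal/mol: the two values count as about the same. Then, in electronic energy in the gas phase, the change from B3LYP-D3(BJ)/def2-SVP to ωB97M-V/def2-TZVP//B3LYP-D3(BJ)/def2-SVP raises the barrier, counted from the separated molecules, by 2.2 kcal/mol. And to finish the board, in electronic energy in the gas phase, the change from B3LYP-D3(BJ)/def2-SVP to ωB97X-D/def2-TZVP//B3LYP-D3(BJ)/def2-SVP raises the barrier, counted from the separated molecules, by 4.1 kcal/mol.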